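Bonds to make and break, labels as in `CN1[CH2:1][C:4](c2cc(F)cc(F)c2)=[C:6](C)[CH2:8]1>>Cn1[cH:1][c:4](-c2cc(F)cc(F)c2)[c:6](C)[cH:8]1.[H][H]`: H1-H8 to make, H1-C1 and C8-H8 to break. As drawn, from left to right, this step is a loss of dihydrogen from a five-membered ring (a 1,4-elimination across the ring).

The reactant, `C[C:6]1=[C:4](c2cc(F)cc(F)c2)[CH2:1]N(C)[CH2:8]1`, has a five-membered ring built from the nitrogen and four carbons: C1, C4, C6 and C8. Its one ring double bond is C4-C6. The nitrogen carries a methyl group and is bonded to C1 and C8, so the two carbons that lose hydrogen both flank it. Both are methylene carbons: C1 holds H1 and one unnamed hydrogen, and C8 holds H8 and one unnamed hydrogen. Note to self: each carbon gives up just one of its two hydrogens.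

Substituents on the double bond: C4 bears a difluorophenyl group, with both fluorines meta to the ring carbon joined to C4, and C6 bears a methyl group. That puts C1 next to the aryl-bearing carbon and C8 next to the methyl-bearing carbon. No atom in the reactant or the products carries a formal charge.

H1 and H8 end up bonded to each other as `[H][H]`, with H1-C1 and C8-H8 gone. Three ring bonds change in the drawn structures: C1-C4 rises to a double bond, C6-C8 rises to a double bond, and C4-C6 drops to a single bond. The organic product, `C[c:6]1[cH:8]n(C)[cH:1][c:4]1-c1cc(F)cc(F)c1`, is a pyrrole ring, and C1 and C8 now bear one hydrogen each. The geometries come from B3LYP-D3(BJ)/def2-SVP; the barriers, electronic energies in the gas phase, count from the reactant at its lowest located minimum. At B3LYP-D3(BJ)/def2-SVP this step's barrier is 45.6 kcal/mol, at ωB97M-V/def2-TZVP 48.0 kcal/mol: a move by +2.4 kcal/mol. The 149 steps of its class computed alike show +2.8 kcal/mol in the median for that change, eight of ten between +2.2 kcal/mol and +3.6 kcal/mol: this step lies inside that span. A next step of this class computed alike: its barrier at B3LYP-D3(BJ)/def2-SVP plus the class's median, give or take 0.8 kcal/mol, is what to expect at ωB97M-V/def2-TZVP: it held in eight of ten or more of these steps. For this step too the sum came within the allowance: 48.4 kcal/mol, 0.4 kcal/mol from its barrier at ωB97M-V/def2-TZVP.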